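`C[N+:5](=[CH2:4])[CH-:8]/[CH:1]=[C:3](/c1cccc([N+](=O)[O-])c1)[CH3:9]`

Let us put two structures side by side and change one thing, the group on C3: `C=[N+](C)[CH-]/C=C(\C)c1cccc([N+](=O)[O-])c1` carries a 3-nitrophenyl group there, and `C=[N+](C)[CH-]/C=C(\C)[Si](C)(C)C` carries a trimethylsilyl group. The rest of the two molecules is identical.

Now we draw the step for the 3-nitrophenyl member: `C[N+:5](=[CH2:4])[CH-:8]/[CH:1]=[C:3](/c1cccc([N+](=O)[O-])c1)[CH3:9]>>C[N:5]([CH3:4])/[CH:8]=[CH:1]\[C:3](c1cccc([N+](=O)[O-])c1)=[CH2:9]`. H9 travels from the methyl carbon C9 to C4, the methylene end on N5. H9-C4 forms and H9-C9 breaks. Along the chain, C9-C3 rises to a double bond, C3-C1 drops to a single bond, C1-C8 rises to a double bond and N5-C4 drops to a single bond.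

Where does our change sit? The group stands on C3, and C3 is bonded directly to C9, the carbon that gives up H9. That puts it next to a reacting atom. C4 lies at the other end of the chain, beyond C1, C8 and N5.

We have three questions on the board. How high is the barrier in each member? How far has each of the two bonds to H9 come at the transition state? Where does each step end?

For the energies, the setting, unless another is named: electronic energy, ωB97M-V/def2-TZVP//B3LYP-D3(BJ)/def2-SVP, the gas phase, with a barrier measured from the minimum at the reactant end of the path. In the calculation, going from the 3-nitrophenyl member to the trimethylsilyl member raises the barrier in electronic energy above the minimum at the reactant end of the path at ωB97M-V/def2-TZVP//B3LYP-D3(BJ)/def2-SVP in the gas phase by 1.3 kcal/mol, from 5.1 kcal/mol to 6.4 kcal/mol.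

Now we look at the two transition states. The bond orders are of Wiberg's kind, in the IAO basis and the charges are IAO charges, at B3LYP-D3(BJ)/def2-SVP. The group stands next to C9. The bond to ask about next is H9-C9, and then H9-C4. How far has each come, and what charge sits on the atoms involved? Side by side, the two members are about the same in the share of its change in bond order that H9-C4 has made, the share of its change in bond order that H9-C9 has made, the charge on H9, the charge on C9 and the charge on C4, all at the transition state.

Within each member, which bond is further along? At the transition state of the 3-nitrophenyl member, H9-C9 and H9-C4 are about equally far along, and H9-C9 and H9-C4 are about equally far along at the transition state of the trimethylsilyl member. Along the path, the transition state is early in both members.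

Where does each step end? The calculation has an answer for the pair: the reaction energy in electronic energy between the minima at the two ends of the path at ωB97M-V/def2-TZVP//B3LYP-D3(BJ)/def2-SVP in the gas phase for the 3-nitrophenyl member, -25.3 kcal/mol, and that for the trimethylsilyl member, -24.8 kcal/mol, are about the same.

We close the board by writing a barrier for the 3-nitrophenyl member of 3.3 kcal/mol in electronic energy above the minimum at the reactant end of the path at B3LYP-D3(BJ)/def2-SVP in the gas phase beside a barrier for the trimethylsilyl member of 3.7 kcal/mol in electronic energy above the minimum at the reactant end of the path at B3LYP-D3(BJ)/def2-SVP in the gas phase.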